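`C[C:8]1=[CH:2][C:1](=O)[C@:4]1(C)Oc1ccccc1`

A methyl group and a phenoxy group sit on C4, a second methyl group sits on C8, and a single hydrogen sits on C2 in the reaction `C[C:8]1=[CH:2][C:1](=O)[C@:4]1(C)Oc1ccccc1>>C/[C:8]([CH:2]=[C:1]=O)=[C:4](\C)Oc1ccccc1`. The step drawn here, read from left to right, is an electrocyclic ring opening of a cyclobutenone to a vinylketene. The ring of the reactant has four atoms, C1, C2, C8 and C4 in turn around it. C1 is the carbonyl carbon, doubly bonded to its oxygen and singly bonded to C2 and C4. C2 and C8 share the double bond of the ring. C4 is the one saturated ring atom and a stereocentre: its four bonds go to C1, C8, the methyl group and the oxygen of the phenoxy group. The reacting atoms are therefore the three ring carbons around the carbonyl carbon, along with the carbonyl carbon itself, while the benzene ring of the phenoxy group stands outside the four-membered ring. C1-C4 breaks, the one bond lost in this step, and the ring opens at that point. C2-C8 drops to a single bond. C1-C2 rises to a double bond, and C8-C4 rises to a double bond. No bond forms between atoms that are unbonded in the reactant. The product is an open chain. C1 bears two double bonds, one to its oxygen and one to C2, and C2 keeps its hydrogen. C4 is no longer a stereocentre: it bears its methyl and phenoxy groups on the new double bond to C8, drawn with the two methyl groups on the same side. The geometries come from B3LYP-D3(BJ)/def2-SVP; the barriers, electronic energies in the gas phase, count from the reactant at its lowest located minimum. This step's barrier reads 37.4 kcal/mol at B3LYP/def2-SVP and 36.0 kcal/mol at B3LYP-D3(BJ)/def2-SVP, a move by -1.4 kcal/mol. Over 578 steps of the class, computed alike, that change has a median of -0.5 kcal/mol; its middle eight tenths run from -1.3 kcal/mol to +0.1 kcal/mol: this step lies under the lower end of that span. A small median move, -0.5 kcal/mol: on a next step of this class computed alike allow for 0.8 kcal/mol around the barrier at B3LYP/def2-SVP with the median added: so near the sum came to the barrier at B3LYP-D3(BJ)/def2-SVP in eight of ten or more of these steps. Held against this step: the sum, 36.9 kcal/mol, lies 0.9 kcal/mol from the barrier at B3LYP-D3(BJ)/def2-SVP, 36.0 kcal/mol: outside the allowance.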